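`N#Cc1cccc([C:6]#[N+:5][CH2-:1])c1.Fc1cc(F)cc([C:3]#[N:9])c1`

We have two bonds to make on this board, C6-C3 and C1-N9, and the drawing asks us to break none. The step as drawn is `N#Cc1cccc([C:6]#[N+:5][CH2-:1])c1.Fc1cc(F)cc([C:3]#[N:9])c1>>N#Cc1cccc([C:6]2=[N:5][CH2:1][N:9]=[C:3]2c2cc(F)cc(F)c2)c1`.

Let us read the left side slowly. C6 carries a benzene ring, and that ring holds a cyano group of its own, which comes through to the right side unchanged. C6 stands in a triple bond to N5, N5 bears the formal plus charge, and N5 is joined to C1, a methylene end with the formal minus charge. In the second molecule, C3 stands in a triple bond to N9 and carries a ring with two fluorine atoms. That ring and its fluorine atoms also come through unchanged. On the right side C3-N9 and C6-N5 are each drawn as a double bond, and C1 stands between N5 and N9 with a single bond to each. Three atoms of one molecule and two of the other make up a new ring of five atoms in the product.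

The step drawn here, read from left to right, is a 1,3-dipolar cycloaddition of a nitrile ylide to a cyano group.

We walk the path from the reactant end and keep two conventions on the board. Unless the sentence names something else, read every energy as electronic energy at B3LYP-D3(BJ)/def2-SVP in the gas phase and every barrier as measured from the complex of the two partners. The bond orders are of Wiberg's kind, in the IAO basis and the charges are IAO charges.

Our eyes go to C6 and C3, and to C1 and N9, the pairs of atoms that must be joined. The point at 3% of the stretch of the path in which the bonds change has an electronic energy at B3LYP-D3(BJ)/def2-SVP in the gas phase of 10.1 kcal/mol above the complex of the two partners, with 2.61 Å for C6-C3 (bond order 0.07), 2.77 Å for C1-N9 (0.05).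

Where does the transition state lie? 38% of the stretch of the path in which the bonds change lies before the transition state.

How high is that transition state? The climb comes out as a barrier of 15.1 kcal/mol at B3LYP-D3(BJ)/def2-SVP in the gas phase, in electronic energy, above the complex of the two partners. Beside it stands a barrier of 15.7 kcal/mol at ωB97M-V/def2-TZVP//B3LYP-D3(BJ)/def2-SVP in the gas phase, in electronic energy, above the complex of the two partners.

How far have the two forming bonds come there, and is the transition state early or late? Early or late is judged here by the bond orders: on average the two forming bonds have come 24% of their way at the transition state (early under 40%, late over 60%), which makes it early; the place on the way, in per cent of the stretch, is a second measure.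

The path has a single stage.

Now we return to C6-C3 and C1-N9 on the other side of the transition state. The point at 76% of the stretch of the path in which the bonds change has an electronic energy at B3LYP-D3(BJ)/def2-SVP in the gas phase of 10.2 kcal/mol below the complex of the two partners, with 1.80 Å for C6-C3 (bond order 0.78), 1.84 Å for C1-N9 (0.77). The path goes on beyond the point at 76% of that stretch: the energy there is still 39.6 kcal/mol above the minimum at the product end of the path. The step as a whole carries a -49.8 kcal/mol reaction energy at B3LYP-D3(BJ)/def2-SVP in the gas phase, in electronic energy, between the minima at the two ends of the path.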